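On seeing the structures, the forecaster thought that the two new bonds would differ in nature.

The drawing is `COC(=O)[c:4]1o[cH:5][cH:6][cH:7]1.N#Cc1cccc([CH:9]=[O:8])c1>>COC(=O)[C@@:4]12O[C@@H:5]([CH:6]=[CH:7]1)[O:8][C@H:9]2c1cccc(C#N)c1`. The step drawn here, read from left to right, is a hetero-Diels-Alder reaction of a diene with a heterodienophile. Partner A is `COC(=O)[c:4]1[cH:7][cH:6][cH:5]o1`, which bears C4, C5, C6 and C7, and partner B is `N#Cc1cccc([CH:9]=[O:8])c1`, which bears O8 and C9.

What do the structures show on their own? In partner A, C4 and C5 are the two ring carbons joined to the ring oxygen, and C4 carries the ester group. C6 and C7 complete the five-membered ring. In partner B, C9 and O8 are the aldehyde carbon and its oxygen, and C9 stands on a six-membered carbon ring that bears the cyano group. Two bonds form, C4-C9 and C5-O8, so a new six-membered ring closes through C4, C7, C6, C5, O8 and C9. C7-C6 rises to a double bond, while C4-C7, C6-C5 and C9-O8 drop to single bonds. C4 ends up bonded to the ring oxygen, C7, C9 and the ester carbon. C5 ends up bonded to two oxygens, the ring oxygen and O8.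

How long should the two new bonds be at the transition state? The forecaster reasoned that C4 and C9 would be two carbons whose orbitals pair well. It expected the hard carbonyl oxygen to close C5-O8 later along the path. It expected C4-C9 to be fairly short at the transition state. It expected C5-O8 to remain long there.

What should set the barrier? The forecaster reasoned that the ring of partner A would lose a stabilisation of its own on reaction. It argued that aldehydes would be reluctant partners in this step. It reasoned that these two costs would fix the barrier.

Where should the transition state stand along the path? The forecaster assumed a step that would be uphill or close to thermoneutral. It pictured one bond leading and the other lagging, and it concluded that the transition state would be central as a whole.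

How long are the two new bonds in the calculation? The optimised transition state has C4-C9 at 1.99 Å at the transition state. The forecast of 2.02 Å for C4-C9 turned out 0.03 Å too long, which counts as a hit. Turning to the carbon-oxygen bond, the same structure has C5-O8 at 1.79 Å. The forecast of 2.40 Å for C5-O8 turned out 0.61 Å too long. The path ends with C4-C9 at 1.60 Å at the product end of the path and C5-O8 at 1.46 Å.

What is happening to the bonding at the saddle point? The bond orders are of Wiberg's kind, in the IAO basis and the charges are IAO charges, at B3LYP-D3(BJ)/def2-SVP. The new bonds carry a bond order of 0.50 for C4-C9 at the transition state and a bond order of 0.52 for C5-O8. C4-C9 has covered 57% of the way to its product bond order, and C5-O8 has covered 58% of the way to its product bond order. On average the two forming bonds stand at 58% of their change in bond order. The ring of partner A shows a bond order of 1.67 for C7-C6, a bond order of 1.17 for C4-C7 and a bond order of 1.16 for C6-C5. The carbonyl group of partner B shows a bond order of 1.28 for C9-O8. Along the path C5-O8 and C4-C9 change together, and the computed value is a synchronicity of 0.99 at the transition state. The forecaster's guess that C5-O8 would lag behind C4-C9 does not hold. Along the path the bonds change in one stage. The blind forecast that the transition state would be central holds: the saddle point is central.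

Does charge pass between the partners? Partner A has given up 0.23 e of charge at the transition state, and partner B has taken up 0.23 e of charge at the transition state. The carbonyl carbon C9 has 0.26 e on C9 at the reactant end of the path and 0.12 e on C9 at the transition state. The ring carbon C5 has 0.04 e on C5 at the reactant end of the path and 0.21 e on C5 at the transition state.

The energy questions come next. Energies are given in electronic energy with zero-point energy at ωB97M-V/def2-TZVP//B3LYP-D3(BJ)/def2-SVP in the gas phase and a barrier is counted from the separated molecules, unless something else is named. Which pair of frontier orbitals stands closer? The gap from the HOMO of partner A to the LUMO of partner B at B3LYP-D3(BJ)/def2-SVP, 4.2 eV, is smaller than the gap from the HOMO of partner B to the LUMO of partner A at B3LYP-D3(BJ)/def2-SVP, 6.4 eV.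

What does it cost to reshape the two partners, and what comes back from their contact? The electronic distortion energy of partner A at B3LYP-D3(BJ)/def2-SVP in the gas phase, 32.8 kcal/mol, is larger than that of partner B, 16.6 kcal/mol. The 32.8 kcal/mol of electronic energy to distort partner A, the 16.6 kcal/mol of electronic energy to distort partner B and the electronic interaction energy of -26.0 kcal/mol between them add up to the barrier of 23.4 kcal/mol in electronic energy above the separated molecules at B3LYP-D3(BJ)/def2-SVP in the gas phase.

How do the two ends of the path compare? The calculation gives an 8.4 kcal/mol reaction energy at ωB97M-V/def2-TZVP//B3LYP-D3(BJ)/def2-SVP in the gas phase, in electronic energy with zero-point energy, between the separate, relaxed molecules of the two sides.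

How high is the climb? Two barriers answer this. The first is a 23.4 kcal/mol barrier at B3LYP-D3(BJ)/def2-SVP in the gas phase, in electronic energy, above the separated molecules. The second is a 24.5 kcal/mol barrier at ωB97M-V/def2-TZVP//B3LYP-D3(BJ)/def2-SVP in the gas phase, in electronic energy with zero-point energy, above the separated molecules. The blind forecast of 26.0 kcal/mol for the barrier in electronic energy with zero-point energy above the separated molecules at ωB97M-V/def2-TZVP//B3LYP-D3(BJ)/def2-SVP in the gas phase turned out 1.5 kcal/mol too high, which counts as a hit.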